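`C[c:9]1[n:7][n:4][cH:1][n:2][n:3]1.C[C:5]#[CH:8]`

Notes to self on this step. The ring partner carries a methyl group on C9, and C1, the other reacting ring carbon, carries a hydrogen. C9 has N3 and N7 as ring neighbours; C1 has N2 and N4. On the other partner, C5 carries a methyl group and C8 the terminal hydrogen, with a triple bond between them. The reaction as drawn: `C[c:9]1[n:7][n:4][cH:1][n:2][n:3]1.C[C:5]#[CH:8]>>C[C@@:9]12[N:7]=[N:4][C@@H:1]([N:2]=[N:3]1)[CH:8]=[C:5]2C`. The step drawn here, read from left to right, is a Diels-Alder reaction of an azine with an alkyne.

Two bonds form, C9-C5 and C1-C8, so the two methyl-bearing carbons end up joined to each other. In the drawn product C9 and C1 are the two bridgeheads, N7-N4 and N3-N2 are double bonds, and C5-C8 is a double bond.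

From the structures alone, the forecaster reasoned that this ring would accept electron density from the alkyne. It expected propyne to be a mild partner for that, so the barrier should be moderate. The forecaster expected the two new bonds to form in a single stage. It reasoned that C1-C8 would run ahead, since C1 and C8 would be the less substituted pair and C8 should have the larger orbital coefficient. A bond between two methyl-bearing carbons like C9-C5 should lag. It thought that much reorganization would come before the saddle point, so the transition state should sit near the middle of the path.

From here on, energies are given in electronic energy at B3LYP-D3(BJ)/def2-SVP in the gas phase and a barrier is counted from the complex of the two partners, unless something else is named. Also, bond orders are Wiberg bond orders in the IAO basis.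

Take C9-C5 and C1-C8 close to the start of the stretch where the bonds change. 3% into the stretch of the path in which the bonds change, the electronic energy at B3LYP-D3(BJ)/def2-SVP in the gas phase stands at 11.9 kcal/mol above the complex of the two partners; C9-C5 is 2.74 Å long (bond order 0.05), C1-C8 is 2.50 Å long (0.07).

Where does the transition state lie? The transition state lies at 39% of the stretch of the path in which the bonds change. The climb to that point comes out as a barrier that comes to 24.7 kcal/mol above the complex of the two partners, in electronic energy at ωB97M-V/def2-TZVP//B3LYP-D3(BJ)/def2-SVP in the gas phase. The same climb also comes out as a barrier that comes to 22.1 kcal/mol above the complex of the two partners, in electronic energy at B3LYP-D3(BJ)/def2-SVP in the gas phase. The blind forecast of 20.0 kcal/mol for the barrier in electronic energy above the complex of the two partners at B3LYP-D3(BJ)/def2-SVP in the gas phase came out 2.1 kcal/mol too low. The blind forecast that the transition state would be central does not hold: the two forming bonds have made 31% of their change in bond order at the transition state, on average: by that measure (under 40% early, over 60% late) it is early; where it lies on the way, in per cent of the stretch, is another measure.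

Which of the two forming bonds moves first along the path? The blind forecast that C1-C8 would change before C9-C5 along the path has the numbers leaning for it: they put C1-C8 ahead near both ends of the stretch, though not by enough on every measure for a firm call. As for the shape of the path, the forecast that the path would run in one stage holds: along the path the bonds change in one stage.

Back to C9-C5 and C1-C8, at the other end of the stretch. 99% into the stretch of the path in which the bonds change, the electronic energy at B3LYP-D3(BJ)/def2-SVP in the gas phase stands at 27.7 kcal/mol below the complex of the two partners; C9-C5 is 1.61 Å long (bond order 0.94), C1-C8 is 1.52 Å long (1.00). At 99% of that stretch the path is not yet at its end: the energy there lies 4.5 kcal/mol above the minimum at the product end of the path. For the whole step the calculation gives a reaction energy that comes to -32.2 kcal/mol between the minima at the two ends of the path, in electronic energy at B3LYP-D3(BJ)/def2-SVP in the gas phase.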